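Start with who sits where in `COC(=O)[c:3]1[n:2][n:11][cH:9][n:10][n:7]1.c1ccc([C:4]#[CH:8])nc1>>COC(=O)[C@:3]12[N:2]=[N:11][C@H:9]([N:10]=[N:7]1)[C:4](c1ccccn1)=[CH:8]2`. The left-hand molecule is a six-membered ring of four nitrogens and two carbons. C3 carries the ester group and has N2 and N7 as neighbours, while C9 carries a hydrogen and has N11 and N10 as neighbours. In the alkyne, C4 carries the pyridine ring and C8 carries a hydrogen. As drawn, C3-C8 forms and C9-C4 forms, so the ring carbon with the ester ends up bonded to the alkyne carbon with the hydrogen. N2-N11 rises to a double bond and N7-N10 rises to a double bond, while C4-C8 drops from a triple to a double bond.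

The step drawn here, read from left to right, is a Diels-Alder reaction of an azine with an alkyne.

The forecaster reasoned that alkynes would be poorer partners than electron-rich alkenes. It reasoned that a ring with one ester group and one ring hydrogen should still be a fairly reactive diene. The forecaster thought the pyridine ring would help the new bond at C4 through conjugation. The forecaster reasoned that two new sigma bonds would replace three pi bonds, one from the alkyne and two from the ring. It reasoned that the ring would give up some stabilization and that the bicyclic product would gain two azo groups. The forecaster concluded that the step should run downhill.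

Now to the calculation: the setting, unless another is named: electronic energy, ωB97M-V/def2-TZVP//B3LYP-D3(BJ)/def2-SVP, the gas phase, with a barrier measured from the separated molecules. The calculation finds a 13.2 kcal/mol barrier above the separated molecules, in electronic energy at ωB97M-V/def2-TZVP//B3LYP-D3(BJ)/def2-SVP in the gas phase. The blind forecast of 19.0 kcal/mol for the barrier in electronic energy above the separated molecules at ωB97M-V/def2-TZVP//B3LYP-D3(BJ)/def2-SVP in the gas phase came out 5.8 kcal/mol too high.

Zero-point energy is the vibrational energy a molecule holds even in its lowest state. Including it gives a 14.1 kcal/mol barrier above the separated molecules, in electronic energy with zero-point energy at ωB97M-V/def2-TZVP//B3LYP-D3(BJ)/def2-SVP in the gas phase. Enthalpy gives a 13.6 kcal/mol barrier above the separated molecules, in enthalpy at ωB97M-V/def2-TZVP//B3LYP-D3(BJ)/def2-SVP in the gas phase. Free energy brings a 27.0 kcal/mol barrier above the separated molecules, in free energy (harmonic, 1 atm) at ωB97M-V/def2-TZVP//B3LYP-D3(BJ)/def2-SVP in the gas phase. The low-mode treatment after Grimme gives a 28.3 kcal/mol barrier above the separated molecules, in free energy (low modes after Grimme, 1 atm) at ωB97M-V/def2-TZVP//B3LYP-D3(BJ)/def2-SVP in the gas phase. Another standard state gives a 25.1 kcal/mol barrier above the separated molecules, in free energy (harmonic, 1 M) at ωB97M-V/def2-TZVP//B3LYP-D3(BJ)/def2-SVP in the gas phase, and with the Grimme treatment a 26.4 kcal/mol barrier above the separated molecules, in free energy (low modes after Grimme, 1 M) at ωB97M-V/def2-TZVP//B3LYP-D3(BJ)/def2-SVP in the gas phase.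

Next comes the level of theory. Keeping the structures of the saddle point and of the minima on both sides as B3LYP-D3(BJ)/def2-SVP gave them, the barrier in electronic energy above the separated molecules in the gas phase is 8.1 kcal/mol at B3LYP-D3(BJ)/def2-SVP, 7.2 kcal/mol at B3LYP-D3(BJ)/6-31G(d), 11.8 kcal/mol at M06-2X/6-311+G(d,p) and 13.2 kcal/mol at ωB97M-V/def2-TZVP. Taking the first change of method, in electronic energy in the gas phase, the change from B3LYP-D3(BJ)/def2-SVP to B3LYP-D3(BJ)/6-31G(d)//B3LYP-D3(BJ)/def2-SVP moves the barrier, counted from the separated molecules, by 0.9 kcal/mol: the two values count as about the same. Taking the second, in electronic energy in the gas phase, the change from B3LYP-D3(BJ)/def2-SVP to M06-2X/6-311+G(d,p)//B3LYP-D3(BJ)/def2-SVP raises the barrier, counted from the separated molecules, by 3.7 kcal/mol.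

Solvent comes last. First, going from the gas phase to a conductor-like polarizable continuum model of toluene at B3LYP-D3(BJ)/def2-SVP, in electronic energy, raises the barrier, counted from the separated molecules, by 3.0 kcal/mol. Then, going from the gas phase to the SMD (solvation model based on density) continuum model of toluene at B3LYP-D3(BJ)/def2-SVP, in electronic energy, raises the barrier, counted from the separated molecules, by 5.1 kcal/mol. Next, going from the gas phase to a conductor-like polarizable continuum model of acetonitrile at B3LYP-D3(BJ)/def2-SVP, in electronic energy, raises the barrier, counted from the separated molecules, by 5.3 kcal/mol. Finally, going from the gas phase to the SMD (solvation model based on density) continuum model of acetonitrile at B3LYP-D3(BJ)/def2-SVP, in electronic energy, raises the barrier, counted from the separated molecules, by 7.4 kcal/mol.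

Where does the step lead? The path has a reaction energy that comes to -37.5 kcal/mol between the minima at the two ends of the path, in electronic energy at B3LYP-D3(BJ)/def2-SVP in the gas phase. The same path shows a reaction energy that comes to -39.5 kcal/mol between the minima at the two ends of the path, in electronic energy at ωB97M-V/def2-TZVP//B3LYP-D3(BJ)/def2-SVP in the gas phase. The step also carries a reaction energy that comes to -48.4 kcal/mol between the separate, relaxed molecules of the two sides, in electronic energy at ωB97M-V/def2-TZVP//B3LYP-D3(BJ)/def2-SVP in the gas phase. The blind forecast of -32.0 kcal/mol for the reaction energy in electronic energy between the separate, relaxed molecules of the two sides at ωB97M-V/def2-TZVP//B3LYP-D3(BJ)/def2-SVP in the gas phase came out 16.4 kcal/mol too high.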